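All the forecaster had were the two structures, the bonds that change and the questions to answer. It saw no number of the calculation: no length, no energy, no charge. The reaction in front of it is `CC(C)O[C:7](=[O:8])[CH:4]=[C:3]=[O:9].CCO[C:6]#[CH:5]>>CCO[c:6]1[o:8][c:7](OC(C)C)[cH:4][c:3](=[O:9])[cH:5]1`.

As drawn, from left to right, this step is a [4+2] cycloaddition of an alpha-oxoketene with an alkyne to a 4H-pyran-4-one.

Partner A is `CC(C)O[C:7](=[O:8])[CH:4]=[C:3]=[O:9]`, which bears C3, C4, C7, O8 and O9, and partner B is `[CH:5]#[C:6]OCC`, which bears C5 and C6.

Read from the left, O8 is the carbonyl oxygen of the ester group on C7. C7 is joined to C4, C4 is double-bonded to C3, and C3 is double-bonded to O9. In the alkyne, C5 is the end that bears hydrogen and C6 is the carbon that bears the ethoxy group. On the right of the arrow, O8-C6 and C3-C5 are the two new bonds. The product is built on a six-membered ring that holds one oxygen. C3 keeps O9 as a ring ketone.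

The forecaster reasoned that C3 was the most electrophilic site of partner A. It reasoned that the ethoxy group would push electron density onto C5 and leave C6 electron poor. The forecaster concluded that C5 should attack C3 first and that O8 should swing in to C6 only afterward. The forecaster expected a fairly short C3-C5 distance at the transition state. It expected a long O8-C6 separation with little real bonding. The forecaster reasoned that ketenes were small and reactive and that the two partners were an excellent match. It guessed a barrier from the complex on that reasoning. The forecaster concluded that the transition state would be early because the O8-C6 contact would hold little real bonding.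

Now to the optimised structure. In the transition state, the calculation finds a C3-C5 distance of 2.08 Å at the transition state. The forecast of 2.15 Å for C3-C5 is 0.07 Å longer than the calculated value and counts as a hit. The product end of this bond has a C3-C5 distance of 1.47 Å at the product end of the path. The other new bond, at the transition state, shows an O8-C6 distance of 2.74 Å at the transition state. The forecast of 2.75 Å for O8-C6 is 0.01 Å longer than the calculated value and counts as a hit. In the finished ring, the product end has an O8-C6 distance of 1.36 Å at the product end of the path.

Distances alone tell a chemist only part of the story. By bond order is meant the Wiberg bond order in the IAO basis, by charge the IAO charge, at B3LYP-D3(BJ)/def2-SVP. How far have the two new bonds come at the transition state? The computed values are a bond order of 0.32 for C3-C5 at the transition state and a bond order of 0.01 for O8-C6. C3-C5 stands at 29% of its change in bond order, and O8-C6 stands at 1% of its change in bond order. At the transition state, C3-C5 is further along than O8-C6. The two forming bonds have made 15% of their change in bond order on average at the transition state. The blind forecast that the transition state would be early holds: the saddle point is early.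

What is the atoms' motion at this point? The transition state has a single imaginary frequency of 206i cm-1. C3-C5 makes up 98% of the stretching of the two forming bonds in the imaginary mode, and O8-C6 makes up 2% of the stretching of the two forming bonds in the imaginary mode.

The bonds already present in the partners have their own values. The alkyne bond is drawn triple in partner B, and the transition state has a bond order of 2.39 for C6-C5 at the transition state. Along the chain of partner A, the same structure has a bond order of 1.63 for O8-C7, a bond order of 1.13 for C7-C4 and a bond order of 1.50 for C4-C3. The ketene carbonyl stands at a bond order of 1.91 for C3-O9.

Next come the orbitals of the two molecules. Partner A has the HOMO of partner A at -7.2 eV at B3LYP-D3(BJ)/def2-SVP and the LUMO of partner A at -1.7 eV at B3LYP-D3(BJ)/def2-SVP. Partner B has the HOMO of partner B at -6.5 eV at B3LYP-D3(BJ)/def2-SVP and the LUMO of partner B at 1.3 eV at B3LYP-D3(BJ)/def2-SVP. The gap from the HOMO of partner B to the LUMO of partner A at B3LYP-D3(BJ)/def2-SVP, 4.9 eV, is smaller than the gap from the HOMO of partner A to the LUMO of partner B at B3LYP-D3(BJ)/def2-SVP, 8.5 eV. As for electrons on the move, partner B has given up 0.26 e of charge at the transition state, and partner A has taken up 0.26 e of charge at the transition state. Atom by atom, C3 goes from a charge of 0.50 e on C3 at the reactant end of the path to a charge of 0.42 e on C3 at the transition state. C5 goes from a charge of -0.36 e on C5 at the reactant end of the path to a charge of -0.32 e on C5 at the transition state.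

That leaves the energy, which is what a synthetic chemist asks about. Barriers are counted from the complex of the two partners; unless something else is named they are given in electronic energy, in the gas phase, at B3LYP-D3(BJ)/def2-TZVP//B3LYP-D3(BJ)/def2-SVP. Bending the partners into shape comes at a price, and partner A pays an electronic distortion energy of partner A of 17.7 kcal/mol at B3LYP-D3(BJ)/def2-SVP in the gas phase. Partner B pays an electronic distortion energy of partner B of 5.6 kcal/mol at B3LYP-D3(BJ)/def2-SVP in the gas phase. Against these stands an electronic interaction energy of -20.0 kcal/mol between the two distorted partners at the transition state at B3LYP-D3(BJ)/def2-SVP in the gas phase. Over the whole step, the calculation has a -46.1 kcal/mol reaction energy in electronic energy between the minima at the two ends of the path at B3LYP-D3(BJ)/def2-TZVP//B3LYP-D3(BJ)/def2-SVP in the gas phase. Counted from the separated molecules, the climb comes to a barrier of 3.2 kcal/mol in electronic energy above the separated molecules at B3LYP-D3(BJ)/def2-SVP in the gas phase. Counted from the complex, the calculation gives a barrier of 10.7 kcal/mol in electronic energy above the complex of the two partners at B3LYP-D3(BJ)/def2-TZVP//B3LYP-D3(BJ)/def2-SVP in the gas phase. The blind forecast of 10.0 kcal/mol for the barrier in electronic energy above the complex of the two partners at B3LYP-D3(BJ)/def2-TZVP//B3LYP-D3(BJ)/def2-SVP in the gas phase lies 0.7 kcal/mol under the calculated value and counts as a hit.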